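Start with the groups at the reacting atoms, and keep this drawing in front of you: `N#Cc1cccc(C[CH2:1][C:2](=O)[CH:9]=[N+:4]=[N-:5])c1>>N#Cc1cccc(C[CH2:1][CH:9]=[C:2]=O)c1.[N:4]#[N:5]`. The step drawn here, read from left to right, is a Wolff rearrangement.

What sits at C2 in the reactant? C2 is a ketone carbon: it carries the carbonyl oxygen, with C1 on one side and C9 on the other. And at C9? You find one hydrogen and the diazo group, in which N4 is bonded to C9 and bears a formal plus charge, while the terminal N5 bears a formal minus charge. C1 is a methylene carbon. Its other carbon neighbour is a second methylene group, attached to a benzene ring, and that ring carries a cyano group meta to the chain.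

What do you find on the product side? There are two molecules. The larger is a ketene: C9 is double-bonded to C2, and C2 is double-bonded to the oxygen and has no further partner. C9 carries one hydrogen and C1, which links it through the second methylene group to the cyanophenyl ring. The smaller molecule is molecular nitrogen, with N4 and N5 triple-bonded to each other and free of formal charge.

Which bonds differ between the two sides? C1-C9 is the new bond. C1-C2 breaks, and C9-N4 breaks. C2-C9, drawn single in the reactant, rises to a double bond. N4-N5, drawn double in the diazo group, is drawn triple in the nitrogen molecule.

Only the level of the energy changes: the geometries are those of B3LYP-D3(BJ)/def2-SVP; electronic energies in the gas phase are used throughout; each reaction energy is taken between the separate, relaxed molecules of the two sides. This step's reaction energy reads -30.2 kcal/mol at M06-2X/def2-TZVP and -31.6 kcal/mol at ωB97M-V/def2-TZVP: a shift of -1.4 kcal/mol. Among the 110 steps counted for this class, the median shift is -1.4 kcal/mol and eight of ten fall between -1.6 kcal/mol and -1.2 kcal/mol; among those counted, this step lies inside that span. As to a further step of the class, the reaction energy at ωB97M-V/def2-TZVP is estimated as the one at M06-2X/def2-TZVP less 1.4 kcal/mol; the margin is 0.2 kcal/mol (how far the span above reaches from its median); such a margin covers the move from one level to the other and says nothing of the error left at the second. Worked on this step, -30.2 kcal/mol less 1.4 kcal/mol makes -31.6 kcal/mol: the value at ωB97M-V/def2-TZVP, to the tenth.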